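How high a barrier separates the aryl radical below from its ring-closed product? The reaction as drawn is `c1(N(C[CH:4]=[CH2:5])C(c2ccccn2)=O)[c:8]cc(c(OC)c1)S(=O)(Nc1c(cccc1)OC)=O>>O(C)c1c(NS(=O)(c2c(OC)cc3N(C[C@@H:4]([CH2:5])[c:8]3c2)C(=O)c2ccccn2)=O)cccc1`. As drawn, the step is a closure of a five-membered ring by an aryl radical onto an allyl group. The radical centre is C8, a ring carbon with one neighbour that carries the amide nitrogen. That nitrogen bears the allyl group and a carbonyl group attached to a pyridine ring, while the benzene ring also carries a sulfonamide group and a methoxy group. C4 is the inner alkene carbon and C5 the terminal one. Reading the two sides against each other, C4-C8 forms and C5-C4 becomes single, leaving the radical centre on C5. Nothing else in the drawing has to break.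

What does the alkene bond look like, and how far apart do C4 and C8 stand at the saddle point? The calculation gives C5-C4 measuring 1.33 Å at the start of the path. The optimised structure of the saddle point has C4-C8 measuring 2.32 Å at the saddle point, alongside C5-C4 measuring 1.34 Å in the transition state. Set beside these are C4-C8 measuring 1.52 Å at the end of the path and C5-C4 measuring 1.48 Å at the path's product end.

Now the energies. For these, numbers mean gas-phase electronic energy, measured from the minimum at the start of the path. The geometries and energies come from the neural network potential OrbMol v2. The ring closure has a barrier that comes to 1.7 kcal/mol. Where does the step finish? It comes out with a reaction energy that comes to -36.4 kcal/mol from one end of the path to the other. The path started from a single starting conformer. The potential imitates ωB97M-V in def2-TZVPD.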